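`C[C:5](C)=[C:8]=O.CC(C)[CH:3]=[C:4]=O`

Look for C5-C4, C8-C3, C5-C8 and C3-C4 in this reaction, the four bonds that change: `C[C:5](C)=[C:8]=O.CC(C)[CH:3]=[C:4]=O>>CC(C)[C@@H:3]1[C:8](=O)[C:5](C)(C)[C:4]1=O`. As drawn, from left to right, this step is a [2+2] cycloaddition of two ketenes to a cyclobutane-1,3-dione.

What are you looking at on the left? Two ketenes, each a chain of three atoms joined by two double bonds: carbon, carbon, oxygen. In `C[C:5](C)=[C:8]=O` the chain runs from C5 through C8 to its oxygen, and C5 bears two methyl groups. In `CC(C)[CH:3]=[C:4]=O` the chain runs from C3 through C4 to its oxygen, and C3 bears one hydrogen and an isopropyl group. C8 and C4 carry nothing beyond the chain: each has its oxygen and its carbon neighbour. So the two molecules differ at their end carbons, C5 and C3.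

Which atoms pair up? Each new bond joins the end carbon of one molecule to the oxygen-bearing carbon of the other. C5-C4 forms: the end carbon with its two methyl groups bonds to the oxygen-bearing carbon of the other molecule. C8-C3 forms the other way round: the oxygen-bearing carbon of that same molecule bonds to the end carbon with the isopropyl group.

And the double bonds of the chains? C5-C8 drops to a single bond, and C3-C4 drops to a single bond. The two carbon-oxygen double bonds stay as drawn.

What is new in `CC(C)[CH:3]1[C:8](=O)[C:5](C)(C)[C:4]1=O`? A four-membered ring of carbons, in which C8 and C4 stand opposite each other as ketone carbons, with C5 and its two methyl groups linking them on one side and C3 with its hydrogen and isopropyl group on the other.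

Gas phase, electronic energies, barriers from the separated molecules; the geometries come from B3LYP-D3(BJ)/def2-SVP. 18.4 kcal/mol at B3LYP/def2-SVP, 11.8 kcal/mol at B3LYP-D3(BJ)/def2-SVP: this step's barrier moves by -6.6 kcal/mol between the two. Its class, 99 steps computed alike, has a median of -6.1 kcal/mol for that change, with eight of ten from -8.0 kcal/mol to -4.8 kcal/mol: this step lies inside that span. In eight of ten or more of these steps the class's median, added to the barrier at B3LYP/def2-SVP, gave the barrier at B3LYP-D3(BJ)/def2-SVP to within 1.9 kcal/mol: on a next step of the class computed alike allow for that much. For this step too the sum came within the allowance: 12.3 kcal/mol, 0.5 kcal/mol from its barrier at B3LYP-D3(BJ)/def2-SVP; without the median added the miss is 6.6 kcal/mol; this step is itself among the 99 steps counted.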